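In `CS[C:2](=[S:4])[O:1][CH2:5][CH2:8]C(N)=O`, C2 carries a methylthio group, the doubly bonded sulfur S4 and the oxygen O1, and O1 is bonded in turn to the methylene carbon C5. C5 is joined to C8, which bears H8, one further hydrogen and a primary amide group, attached through the amide's carbonyl carbon. The right-hand side of the step is drawn as `CS[C:2]([SH:4])=[O:1]` and `NC(=O)[CH:8]=[CH2:5]`. As drawn, from left to right, this step is a Chugaev elimination. The reactant is an ester of a dithiocarbonic acid, with the amide-bearing two-carbon chain on O1 and the methyl group on the sulfur of the methylthio group. The sulfur-containing product is the corresponding acid monoester: C2 carries the carbonyl oxygen O1 and the thiol sulfur S4, which holds the former H8. The other product is acrylamide, in which C5 is the terminal methylene carbon and C8 the alkene carbon attached to the amide group. One bond is new on the product side, H8-S4, and two are gone, H8-C8 and C5-O1. C8-C5 rises to a double bond, O1-C2 rises to a double bond, and C2-S4 drops to a single bond. One set of geometries, optimised at B3LYP-D3(BJ)/def2-SVP, serves both levels; a reaction energy is the difference between the separate, relaxed molecules of the two sides; the energies are electronic, in the gas phase. This step's reaction energy is 14.3 kcal/mol at B3LYP-D3(BJ)/def2-SVP and 9.3 kcal/mol at B3LYP-D3(BJ)/def2-TZVP, a shift of -5.0 kcal/mol. Within the class, over 148 counted steps, shifts run from -7.3 kcal/mol to -5.0 kcal/mol in eight cases of ten, with a median of -5.9 kcal/mol; this step, one of those counted, lies at the upper end of that span. Given a further step of the class, the estimate of the reaction energy at B3LYP-D3(BJ)/def2-TZVP is the value at B3LYP-D3(BJ)/def2-SVP less 5.9 kcal/mol, with a margin of 1.4 kcal/mol, as far as that span reaches from the median; it is the shift's spread that the margin measures: how near either level comes to the true value is another matter. Worked on this step, 14.3 kcal/mol less 5.9 kcal/mol makes 8.4 kcal/mol, against 9.3 kcal/mol at B3LYP-D3(BJ)/def2-TZVP, a gap of 0.9 kcal/mol, inside the margin.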